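We begin with what the forecaster could see: the drawn structures, the bonds that change, and the question put to it. Every number of the calculation was hidden from it. Let us write on the board what it had in front of it: `FC(F)(c1oc(nc1[C@:3]([O-:7])([NH2+:4]CCC)OC)-c1cc(cc(c1)Cl)Cl)F.[O:10]=[c:2]1cccc[nH:9]1>>c1(cc(cc(Cl)c1)Cl)-c1nc([C@@:3](OC)([NH:4]CCC)[OH:7])c(o1)C(F)(F)F.c1c[n:9][c:2](cc1)[OH:10]`.

The drawing shows a proton relay by way of 2-pyridone that turns a zwitterionic tetrahedral adduct into the neutral form.

We read the left side together. In the substrate, C3 carries O7 with a negative charge, N4 with a positive charge, a methoxy group and the oxazole ring. The pyridone carries H9 on N9 and O10 on C2. On the right, both molecules are neutral: O7 carries the former H9, N4 has given up H4, and O10 carries the former H4. Between the two drawings, O7-H9 and H4-O10 form, and N4-H4 and N9-H9 break.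

Now we follow the forecaster's thinking. The forecaster pictured the pyridone as a bridge between O7 and N4. It assumed a tight cyclic arrangement of the two partners. The forecaster reasoned that adjacent separated charges are badly stabilised in the gas phase. It judged O7 a very strong base and N4 a strong acid. The oxazole ring and the methoxy group on C3 should temper O7 somewhat. Neutralising the charges should release a great deal of energy. Loss of the pyridone's stabilisation should take back only a little of that driving force. The forecaster concluded that such a strongly downhill step should have a small barrier. It also expected zero-point loss in the proton modes to lower that barrier further.

For the lengths, the forecaster expected the two transfers to be asynchronous. It thought that O7 pulls H9 first because O7 is the strongest driving element. The charge developing on O10 should then pull H4 from N4. H9 should be roughly shared between its two neighbours and lean toward O7. The forecaster expected N4-H4 to be only modestly stretched, since H4 should move later.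

We turn to the calculation.

The neural network potential OrbMol v2 yielded both geometries and energies.

For the energies, the scale is gas-phase free energy (298 K, 1 atm, Grimme's treatment of low modes), from the starting minimum; at the reactant end the molecules form a single complex.

Between the two sides of the step we write down a -4.8 kcal/mol reaction energy between the minima at either end, with the products still together as one complex. For the height of the climb the computation finds a 1.6 kcal/mol barrier. The blind forecast of 4.0 kcal/mol for the barrier lay 2.4 kcal/mol too high. Only one starting arrangement and conformer of the partners was followed.

Next come the four bonds to hydrogen. The reactant shows N9-H9 measuring 1.05 Å at the path's start and N4-H4 at 1.05 Å at the start of the path. The product has O7-H9 measuring 0.99 Å at the path's end and H4-O10 at 0.99 Å in the path's last minimum.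

We start the saddle point with H9, which stands between N9 and O7. On the nitrogen side we find N9-H9 measuring 1.28 Å in the transition state. On the oxygen side the optimised structure has O7-H9 at 1.21 Å at the transition state. The guess of 1.20 Å for O7-H9 lay 0.01 Å too short.

H4 stands between N4 and O10, and we take its oxygen side now. O7-H9 at the saddle point, 1.21 Å, is shorter than H4-O10, 1.32 Å.

Before the last length we ask how far each bond has changed. Here GFN2-xTB supplied the Wiberg bond orders. Around H9 the saddle point has an O7-H9 bond order of 0.43 at the saddle and an N9-H9 bond order of 0.44. Around H4 we read an H4-O10 bond order of 0.32 and an N4-H4 bond order of 0.56. Among the heavy atoms, the same structure has a C3-O7 bond order of 1.13, a C3-N4 bond order of 0.84 and an O10-C2 bond order of 1.35.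

One distance remains on the board, the nitrogen side of H4, with an N4-H4 separation of 1.18 Å in the transition structure. The guess of 1.12 Å for N4-H4 came out 0.06 Å too short. The potential was trained to match ωB97M-V with def2-TZVPD. The energy of the saddle point was lowered by three tenths of a kcal/mol, to match DFT on similar steps.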